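An oxazole ring sits on one carbon of a four-membered lactone, and the carbon next to that one is a bare methylene: `O=[C:7]1[CH2:2][C@H:9](c2ncco2)[O:1]1>>O=[C:7]=[O:1].c1coc([CH:9]=[CH2:2])n1`. The step drawn here, read from left to right, is a loss of carbon dioxide from a beta-lactone ([2+2] cycloreversion to an alkene).

The starting lactone is `O=[C:7]1[CH2:2][C@H:9](c2ncco2)[O:1]1`. Going round its ring, the atoms are O1, C7, C2 and C9, and O1 closes back onto C9. C7 is the carbonyl carbon: it has ring bonds to O1 and C2, plus a double bond to an unlabelled oxygen. That double bond is the same on both sides of the arrow. O1 is the ester oxygen, with single bonds to C7 and C9. C2 is the methylene carbon, with two hydrogens and no other group. C9 bears one hydrogen and the oxazole, and it is the one stereocentre in the molecule as drawn. The oxazole is a five-membered ring joined to C9 through the carbon that lies between the ring nitrogen and the ring oxygen. None of its atoms has a label, and its bond to C9 stays in place.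

Two bonds of the lactone ring break: C2-C7 and C9-O1. The other two ring bonds stay and each rises to a double bond, which splits the ring into two molecules. One is carbon dioxide, `O=[C:7]=[O:1]`, in which C7 has double bonds to O1 and to its carbonyl oxygen. The other is the vinyl oxazole `c1coc([CH:9]=[CH2:2])n1`, with a new double bond C2-C9: C2 is a terminal methylene, C9 bears its hydrogen and the oxazole, and the stereocentre is gone.

Electronic energies in the gas phase, barriers from the reactant at its lowest located minimum; both levels on geometries from B3LYP-D3(BJ)/def2-SVP. -0.3 kcal/mol: by so much this step's barrier moves from M06-2X/def2-TZVP, 41.7 kcal/mol, to ωB97M-V/def2-TZVP, 41.4 kcal/mol. Eight of ten of the 166 steps of its class computed alike show a move between -1.2 kcal/mol and 0.0 kcal/mol, with a median of -0.6 kcal/mol: this step lies inside that span. A next step of this class computed alike: its barrier at M06-2X/def2-TZVP plus the class's median, give or take 0.6 kcal/mol, is what to expect at ωB97M-V/def2-TZVP: it held in eight of ten or more of these steps. On this step itself 41.7 kcal/mol with the median added gives 41.1 kcal/mol, 0.3 kcal/mol from the 41.4 kcal/mol at ωB97M-V/def2-TZVP: within that allowance.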